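A: In `C[C@@H:4]([CH:2]=[CH2:1])[O:7][C:8](C(Cl)(Cl)Cl)=[NH:6]>>C/[CH:4]=[CH:2]\[CH2:1][NH:6][C:8](C(Cl)(Cl)Cl)=[O:7]`, N6-C1 forms and O7-C4 breaks.

B: How are those two sites linked in the reactant, `C=C[C@H](C)OC(=N)C(Cl)(Cl)Cl`?

A: Walk the chain from N6. N6 is double-bonded to C8, C8 is single-bonded to O7, O7 to C4, C4 to C2, and C2 is double-bonded to C1.

B: So N6 and C1 are the two ends of a chain of six atoms, and O7-C4 stands in its middle.

A: Right. One bond forms and one bond breaks, and four others change their order in the same step.

B: Which four?

A: On the heteroatom side, C8-O7 rises to a double bond and N6-C8 drops to a single bond, so C8 becomes an amide carbonyl carbon. On the carbon side, C4-C2 rises to a double bond and C2-C1 drops to a single bond, so the alkene now lies between C2 and C4.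

B: What stays where it was?

A: The trichloromethyl group stays on C8, the methyl group stays on C4, and N6 keeps its one hydrogen. C1 keeps its two hydrogens.

B: And C4?

A: C4 is a stereocentre in the reactant, bearing O7, C2, the methyl group and one hydrogen. In the product, `C/C=C\CNC(=O)C(Cl)(Cl)Cl`, it is an alkene carbon, and the stereocentre is gone.

B: What shape do the reacting atoms take at the transition state?

A: At the transition state, N6, C1, C2, C4, O7 and C8 form a ring of six atoms, and the calculation finds a chair.

B: How high is the barrier at that chair?

A: No structure was relaxed in a solvent: each number there rests on single points at the gas-phase geometries and is set against the gas phase; energies are electronic, at B3LYP-D3(BJ)/def2-SVP, the barrier counted from the minimum at the reactant end of the path; 0.5 kcal/mol or less counts as about the same. The calculation gives a barrier of 31.0 kcal/mol in the gas phase for this step.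

B: For acetonitrile, the conductor-like model lowers the barrier by 2.2 kcal/mol; SMD lowers it by 2.7 kcal/mol.

A: For toluene, the conductor-like model lowers the barrier by 1.2 kcal/mol; SMD lowers it by 1.5 kcal/mol.

B: Acetonitrile leaves the barrier 1.0 kcal/mol below where toluene leaves it, both in the conductor-like model.

A: The charges are IAO charges.

B: As drawn, the labelled atoms are the imine nitrogen N6, its carbon C8, the oxygen O7, the methyl-bearing carbon C4 and the alkene carbons C2 and C1; at them N6-C1 forms, O7-C4 breaks, C8-O7 and C4-C2 rise to double bonds, and N6-C8 and C2-C1 drop to single bonds.

A: Signs aside, the labelled atoms bear about as much charge at the transition state as at the reactant end of the path. In every 100 steps computed alike whose labelled atoms bear about as much charge, signs aside, at the transition state, acetonitrile in the conductor-like model lowers the barrier in 51, raises it in 16 and leaves it about the same in 33: this step belongs to the 51 with the lower barrier; in SMD acetonitrile lowers this step's barrier.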